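Question: for the step `C[C:8]1=[CH:1][C@@H:2](OC(F)(F)F)[O:3]1>>C[C:8](/[CH:1]=[CH:2]\OC(F)(F)F)=[O:3]`, what barrier and what reaction energy does each level of theory give, and how far does each barrier stand from the one at the level of the geometry?

O3-C2 breaks. O3-C8 rises to a double bond, C1-C2 rises to a double bond, and C8-C1 drops to a single bond. In the drawn reactant, C8, C1, C2 and O3 make up a four-membered ring; C8 carries the methyl group and C2 carries the trifluoromethoxy group. Once O3-C2 is gone, that ring is open, and the two groups stand at the ends of the chain `CC(=O)/C=C\OC(F)(F)F`. The step drawn here, read from left to right, is a four-electron ring opening of a 2H-oxete.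

The saddle point and the minima on both sides were optimised at B3LYP-D3(BJ)/def2-SVP, and every other level is a single point on those geometries. What height does the step have at the level of the geometry, and what do the other levels give? Unless something else is named, an energy here is an electronic energy at B3LYP-D3(BJ)/def2-SVP in the gas phase, and a barrier is counted from the reactant at its lowest located minimum.

To reach the saddle point, the reactant has to cross a 30.5 kcal/mol barrier in electronic energy above the reactant at its lowest located minimum at B3LYP-D3(BJ)/def2-SVP in the gas phase. Taking the dispersion term away leaves a 31.3 kcal/mol barrier in electronic energy above the reactant at its lowest located minimum at B3LYP/def2-SVP//B3LYP-D3(BJ)/def2-SVP in the gas phase. Keeping the dispersion term and changing the basis set, the calculation gives a 29.8 kcal/mol barrier in electronic energy above the reactant at its lowest located minimum at B3LYP-D3(BJ)/6-31G(d)//B3LYP-D3(BJ)/def2-SVP in the gas phase. Another basis set brings a 29.1 kcal/mol barrier in electronic energy above the reactant at its lowest located minimum at B3LYP-D3(BJ)/def2-TZVP//B3LYP-D3(BJ)/def2-SVP in the gas phase. A change of functional on the original basis set brings a 34.7 kcal/mol barrier in electronic energy above the reactant at its lowest located minimum at PBE0-D3(BJ)/def2-SVP//B3LYP-D3(BJ)/def2-SVP in the gas phase. The remaining level changes functional and basis set at once, and there the step has a 34.4 kcal/mol barrier in electronic energy above the reactant at its lowest located minimum at ωB97X-D/6-311+G(d,p)//B3LYP-D3(BJ)/def2-SVP in the gas phase.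

What of the two ends of the step, the ring and the open chain? The level of the geometry yields a reaction energy in electronic energy between the separate, relaxed molecules of the two sides at B3LYP-D3(BJ)/def2-SVP in the gas phase that comes to -24.3 kcal/mol. With the dispersion term taken away, the step has a reaction energy in electronic energy between the separate, relaxed molecules of the two sides at B3LYP/def2-SVP//B3LYP-D3(BJ)/def2-SVP in the gas phase that comes to -24.1 kcal/mol. The first change of basis set brings a reaction energy in electronic energy between the separate, relaxed molecules of the two sides at B3LYP-D3(BJ)/6-31G(d)//B3LYP-D3(BJ)/def2-SVP in the gas phase that comes to -24.1 kcal/mol. The second change of basis set brings a reaction energy in electronic energy between the separate, relaxed molecules of the two sides at B3LYP-D3(BJ)/def2-TZVP//B3LYP-D3(BJ)/def2-SVP in the gas phase that comes to -25.8 kcal/mol. The change of functional brings a reaction energy in electronic energy between the separate, relaxed molecules of the two sides at PBE0-D3(BJ)/def2-SVP//B3LYP-D3(BJ)/def2-SVP in the gas phase that comes to -19.4 kcal/mol. Changing functional and basis set at once brings a reaction energy in electronic energy between the separate, relaxed molecules of the two sides at ωB97X-D/6-311+G(d,p)//B3LYP-D3(BJ)/def2-SVP in the gas phase that comes to -21.8 kcal/mol.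

How far, then, does each barrier stand from the one at the level of the geometry? Take the dispersion term to begin with: at B3LYP-D3(BJ)/def2-SVP, in electronic energy, the D3(BJ) dispersion term moves the barrier, counted from the reactant at its lowest located minimum, by 0.8 kcal/mol, which counts as about the same. For the first basis set, in electronic energy in the gas phase, the change from B3LYP-D3(BJ)/def2-SVP to B3LYP-D3(BJ)/6-31G(d)//B3LYP-D3(BJ)/def2-SVP moves the barrier, counted from the reactant at its lowest located minimum, by 0.7 kcal/mol, which counts as about the same. For the second basis set, in electronic energy in the gas phase, the change from B3LYP-D3(BJ)/def2-SVP to B3LYP-D3(BJ)/def2-TZVP//B3LYP-D3(BJ)/def2-SVP lowers the barrier, counted from the reactant at its lowest located minimum, by 1.4 kcal/mol. Turning to the change of functional, in electronic energy in the gas phase, the change from B3LYP-D3(BJ)/def2-SVP to PBE0-D3(BJ)/def2-SVP//B3LYP-D3(BJ)/def2-SVP raises the barrier, counted from the reactant at its lowest located minimum, by 4.2 kcal/mol. For the level that changes both, in electronic energy in the gas phase, the change from B3LYP-D3(BJ)/def2-SVP to ωB97X-D/6-311+G(d,p)//B3LYP-D3(BJ)/def2-SVP raises the barrier, counted from the reactant at its lowest located minimum, by 3.9 kcal/mol.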